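`CC(C)C[C:8]1=[CH:6][CH2:9][C:3](=[O:4])[CH2:2]1`

Start with what sits around the reacting atoms: a five-membered ring holds a ketone at C3, a methylene group on each side of it at C2 and C9, and one ring double bond between C6 and C8, with an isobutyl group on C8 and a single hydrogen on C6. The reaction as drawn is `CC(C)C[C:8]1=[CH:6][CH2:9][C:3](=[O:4])[CH2:2]1>>CC(C)C[C:8]([CH:6]=[CH2:9])=[CH2:2].[C-:3]#[O+:4]`. The step drawn here, read from left to right, is a cheletropic loss of carbon monoxide from a cyclic ketone to a diene.

The ring has five atoms: C3, C2, C8, C6 and C9, in that order around it. C3 carries the oxygen O4 by a double bond, and its only other neighbours are C2 and C9. C2 and C9 each bear two hydrogens. They differ in their other neighbour: C2 is joined to C8, the carbon with the isobutyl group, and C9 is joined to C6, the carbon with the hydrogen. The double bond lies across the ring from the ketone, with C8 and C6 as its two ends. The isobutyl group stays on C8 through the whole change, and none of its own bonds take part.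

Two bonds break, C9-C3 and C2-C3, and these are the two bonds that tie the ketone carbon to the ring. That frees C3 and O4 as one molecule, and C3-O4 rises to a triple bond, with the formal charges drawn on carbon monoxide. The other product is an open chain. C9-C6 rises to a double bond, C8-C2 rises to a double bond, and C6-C8 drops to a single bond. C2 and C9 are now the methylene ends of the diene, C6 keeps its hydrogen and C8 keeps the isobutyl group.

The geometries come from B3LYP-D3(BJ)/def2-SVP; the barriers, electronic energies in the gas phase, count from the reactant at its lowest located minimum. From M06-2X/def2-TZVP to ωB97M-V/def2-TZVP this step's barrier goes from 54.4 kcal/mol to 56.8 kcal/mol: by +2.4 kcal/mol. Its class, 378 steps computed alike, has a median of +2.4 kcal/mol for that change, with eight of ten from +2.0 kcal/mol to +2.7 kcal/mol: this step lies inside that span. Add the class's median to a barrier at M06-2X/def2-TZVP: in eight of ten or more of these steps the sum lay within 0.4 kcal/mol of the barrier at ωB97M-V/def2-TZVP; on a next step of the class allow for as much. Tried on this step: 56.8 kcal/mol expected, 56.8 kcal/mol found at ωB97M-V/def2-TZVP: off by 0.0 kcal/mol, inside the allowance.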